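Question: how high is the barrier for the transfer of two hydrogens from `[CH2:1]=[CH:5]C` to `C[N:6]=[O:9]`, and how far does that number differ from level to level?

Answer: in `C[N:6]=[O:9]` a methyl group sits on N6, and N6 is double-bonded to O9, which carries no further group. In `[CH2:1]=[CH:5]C` a methyl group sits on C5, which also bears H5 and is double-bonded to C1; C1 bears H1 and one further hydrogen. Each carbon of the double bond gives up one hydrogen, and the nitrogen and the oxygen each receive one. Neither methyl group carries a bond that changes. N6-H5 and O9-H1 form as new bonds, while C5-H5 and C1-H1 break. N6-O9 drops to a single bond and C5-C1 rises to a triple bond, which leads to `C[NH:6][OH:9]` and `[CH:1]#[C:5]C`. At the saddle point N6, O9, H1, C1, C5 and H5 form a ring of six atoms.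

The saddle point and the minima on both sides were optimised at B3LYP-D3(BJ)/def2-SVP, and every other level here is a single point on those structures. Two questions are open. How high is the barrier at the level of the geometry, and what does each other level give?

What follows is electronic energy at B3LYP-D3(BJ)/def2-SVP in the gas phase wherever nothing else is named, with each barrier counted from the separated molecules. For the step, the calculation reaches a 38.5 kcal/mol barrier in electronic energy above the separated molecules at B3LYP-D3(BJ)/def2-SVP in the gas phase. Between the two sides it finds a 14.6 kcal/mol reaction energy in electronic energy between the separate, relaxed molecules of the two sides at B3LYP-D3(BJ)/def2-SVP in the gas phase.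

The next level keeps the basis set of the geometry's own level. Its single point yields a 42.7 kcal/mol barrier in electronic energy above the separated molecules at B3LYP/def2-SVP//B3LYP-D3(BJ)/def2-SVP in the gas phase. The two sides now stand at a 14.1 kcal/mol reaction energy in electronic energy between the separate, relaxed molecules of the two sides at B3LYP/def2-SVP//B3LYP-D3(BJ)/def2-SVP in the gas phase. Going from B3LYP-D3(BJ)/def2-SVP to B3LYP/def2-SVP//B3LYP-D3(BJ)/def2-SVP, in electronic energy in the gas phase, raises the barrier, counted from the separated molecules, by 4.2 kcal/mol.

Two further levels remain, and they share one basis set, a different one from the first two. What does the first of them give? It comes to a 47.0 kcal/mol barrier in electronic energy above the separated molecules at M06-2X/def2-TZVP//B3LYP-D3(BJ)/def2-SVP in the gas phase, and for the two sides to a 7.8 kcal/mol reaction energy in electronic energy between the separate, relaxed molecules of the two sides at M06-2X/def2-TZVP//B3LYP-D3(BJ)/def2-SVP in the gas phase. Going from B3LYP-D3(BJ)/def2-SVP to M06-2X/def2-TZVP//B3LYP-D3(BJ)/def2-SVP, in electronic energy in the gas phase, raises the barrier, counted from the separated molecules, by 8.5 kcal/mol.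

What remains is the last level. Its single point yields a 49.1 kcal/mol barrier in electronic energy above the separated molecules at ωB97M-V/def2-TZVP//B3LYP-D3(BJ)/def2-SVP in the gas phase, and for the two sides an 11.0 kcal/mol reaction energy in electronic energy between the separate, relaxed molecules of the two sides at ωB97M-V/def2-TZVP//B3LYP-D3(BJ)/def2-SVP in the gas phase. Going from B3LYP-D3(BJ)/def2-SVP to ωB97M-V/def2-TZVP//B3LYP-D3(BJ)/def2-SVP, in electronic energy in the gas phase, raises the barrier, counted from the separated molecules, by 10.6 kcal/mol.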